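Notes for later: one pair, one group swapped. The first partner is the same both times, `CC[C:4]#[N+:8][CH2-:2]`: C4 carries an ethyl group and is tied to N8, which bears the formal positive charge, and C2 is the methylene end with the formal negative charge. The second partner is `CNC(=O)[CH:1]=[CH2:9]` in the methylcarbamoyl member and `C[Se][CH:1]=[CH2:9]` in the methylseleno member. In each of them C9 is a bare methylene end, and C1 holds the group that varies: an amide carbonyl carbon in one, a selenium atom in the other. The change therefore sits directly on a reacting atom. As drawn, the methylcarbamoyl member runs `CC[C:4]#[N+:8][CH2-:2].CNC(=O)[CH:1]=[CH2:9]>>CC[C:4]1=[N:8][CH2:2][CH2:9][C@H:1]1C(=O)NC` and the methylseleno member runs `CC[C:4]#[N+:8][CH2-:2].C[Se][CH:1]=[CH2:9]>>CC[C:4]1=[N:8][CH2:2][CH2:9][C@@H:1]1[Se]C`. Two bonds form, C4-C1 and C2-C9, while C1-C9 drops to a single bond and C4-N8 drops from a triple to a double bond. The drawn product has a five-membered ring.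

The forecaster reasoned that C2 would be strongly nucleophilic, with a high-lying filled frontier orbital. It expected the amide carbonyl to pull density out of the double bond and to lower the empty orbital. It thought selenium would push density toward C9, the carbon that C2 has to attack. The forecaster judged that the polarizable selenium would soften this mismatch but would still fall short of a conjugated carbonyl. The forecaster concluded that the methylcarbamoyl member would have the lower barrier, and it guessed a size for the gap.

Unless something else is named, barriers are counted from the separated molecules and given in electronic energy, in the gas phase, at ωB97M-V/def2-TZVP//B3LYP-D3(BJ)/def2-SVP. On the ordering, the blind forecast that the methylcarbamoyl member would have the lower barrier holds: the barrier in electronic energy above the separated molecules at ωB97M-V/def2-TZVP//B3LYP-D3(BJ)/def2-SVP in the gas phase for the methylcarbamoyl member, 0.9 kcal/mol, is lower than that for the methylseleno member, 4.1 kcal/mol. The blind forecast of 4.0 kcal/mol for the gap by which the methylcarbamoyl member would lie below the other, both barriers taken in electronic energy above the separated molecules at ωB97M-V/def2-TZVP//B3LYP-D3(BJ)/def2-SVP in the gas phase, came out 0.8 kcal/mol too large, which counts as a hit.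

From one member to the other, the barrier in electronic energy above the separated molecules at ωB97M-V/def2-TZVP//B3LYP-D3(BJ)/def2-SVP in the gas phase of the methylcarbamoyl member lies 3.2 kcal/mol below that of the methylseleno member. For comparison, the barrier in electronic energy above the separated molecules at B3LYP-D3(BJ)/def2-SVP in the gas phase for the methylcarbamoyl member, -2.3 kcal/mol, is lower than that for the methylseleno member, 1.8 kcal/mol.

Now the two transition states, one forming bond at a time. Bond orders are Wiberg bond orders in the IAO basis, at B3LYP-D3(BJ)/def2-SVP. The group stands on C1. The bond to ask about now is C4-C1. Across the pair, the two members are about the same in the C4-C1 distance, the share of its change in bond order that C4-C1 has made and the share of its change in bond order that C2-C9 has made, all at the transition state.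

That leaves C2-C9, the bond at the other end of the alkene. C2-C9 at the transition state of the methylseleno member, 2.48 Å, is shorter than that bond at the transition state of the methylcarbamoyl member, 2.59 Å. Inside the methylseleno member, C4-C1 at the transition state of the methylseleno member, 2.46 Å, and C2-C9, 2.48 Å, are about the same, and at the transition state of the methylseleno member, C2-C9 and C4-C1 are about equally far along. Inside the methylcarbamoyl member, C4-C1 at the transition state of the methylcarbamoyl member, 2.47 Å, is shorter than C2-C9, 2.59 Å. On the position along the path, the transition state is early in both members.

Then the end of the step, the closed ring: the reaction energy in electronic energy between the separate, relaxed molecules of the two sides at ωB97M-V/def2-TZVP//B3LYP-D3(BJ)/def2-SVP in the gas phase for the methylcarbamoyl member, -78.3 kcal/mol, is higher than that for the methylseleno member, -79.5 kcal/mol.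

Does the C2-C9 distance at the transition state go along with the barrier here?

In this pair the lower barrier in electronic energy above the separated molecules at ωB97M-V/def2-TZVP//B3LYP-D3(BJ)/def2-SVP in the gas phase goes with the longer C2-C9 distance at the transition state.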